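Here is the step on the board, class, so read it with me from left to right: `CC(=O)N(C)[C:1]1=[CH:6][C@@H:5](C)[S:7](=O)(=O)[CH2:2]1>>CC(=O)N(C)[C:1](/[CH:6]=[CH:5]\C)=[CH2:2].O=[S:7]=O`.

The forecaster thought straight away that both carbon-sulfur bonds would stretch on the way to the open diene. The step drawn here, read from left to right, is a cheletropic loss of sulfur dioxide from a 3-sulfolene to a diene.

What can you read off the drawing yourself? The ring has five atoms: C1, C6, C5, S7 and C2. S7 carries two oxygens, C5 carries a methyl group and C2 is a plain methylene. C1 holds a nitrogen that bears a methyl group and an acetyl group, and the ring double bond runs between C1 and C6. To reach the products, C5-S7 and C2-S7 break, C6-C1 drops to a single bond, and both C5-C6 and C1-C2 rise to double bonds. Sulfur dioxide leaves as the second product.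

Which of the two sulfur bonds should stretch the more? The forecaster reasoned that the methyl group would weaken C5-S7. The forecaster argued that the acylated amino group on C1 would feed electrons into the C1-C6 double bond and enrich C6. It reasoned that this would assist the cleavage of C5-S7, because C6 had to form the new double bond to C5. The forecaster judged that C2-S7 would be held back, because C2 carried no substituent. The forecaster concluded that C5-S7 would be noticeably longer than C2-S7 at the transition state.

How high should the barrier be? The forecaster assumed that breaking the carbon-sulfur framework would cost energy. The forecaster reasoned that the methyl group and the donor would both lower that cost against the unsubstituted parent ring.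

And the look of the saddle point? The forecaster pictured both bonds clearly stretched and the diene still unfinished, and it concluded that the transition state would sit in the middle of the path.

Now the calculation takes over. Unless something else is named, an energy here is a free energy (low modes after Grimme, 1 M) at ωB97M-V/def2-TZVP on geometries from B3LYP-D3(BJ)/def2-SVP in the gas phase, and a barrier is counted from the reactant at its lowest located minimum. How high is the climb? The calculation gives a 35.5 kcal/mol barrier in free energy (low modes after Grimme, 1 M) above the reactant at its lowest located minimum at ωB97M-V/def2-TZVP//B3LYP-D3(BJ)/def2-SVP in the gas phase. The blind forecast of 30.0 kcal/mol for the barrier in free energy (low modes after Grimme, 1 M) above the reactant at its lowest located minimum at ωB97M-V/def2-TZVP//B3LYP-D3(BJ)/def2-SVP in the gas phase came out 5.5 kcal/mol too low. For the step as a whole, you then have a reaction energy in free energy (low modes after Grimme, 1 M) between the separate, relaxed molecules of the two sides at ωB97M-V/def2-TZVP//B3LYP-D3(BJ)/def2-SVP in the gas phase that comes to 4.1 kcal/mol.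

Now look at the geometry. On the side of the methyl-bearing carbon you have C5-S7 measuring 1.85 Å at the reactant end of the path, and the path brings you to C5-S7 measuring 2.49 Å at the transition state. The forecast of 2.50 Å for C5-S7 came out 0.01 Å too long, which counts as a hit. On the methylene side the optimised structures have C2-S7 measuring 1.83 Å at the reactant end of the path and then C2-S7 measuring 2.22 Å at the transition state. The forecast of 2.25 Å for C2-S7 came out 0.03 Å too long, which counts as a hit.

Turn now from distances to the electrons. The charges are IAO charges and the bond orders are of Wiberg's kind, in the IAO basis, at B3LYP-D3(BJ)/def2-SVP. The saddle point shows C5-S7 with a bond order of 0.25 at the transition state and C2-S7 with a bond order of 0.40. Along the carbon chain you find C5-C6 with a bond order of 1.42, C1-C2 with a bond order of 1.30 and C6-C1 with a bond order of 1.41. And what of the atoms at the ends of the breaking bonds? Sulfur appears as S7 with a charge of 1.90 e at the reactant end of the path, and next comes S7 with a charge of 1.47 e at the transition state. At the methylene carbon you see C2 with a charge of -0.44 e at the reactant end of the path and then C2 with a charge of -0.33 e at the transition state.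

Along the path the bonds change in one stage. How far have the two breaking bonds come by the saddle point? C5-S7 has made 66% of its change in bond order at the transition state, and C2-S7 has made 52% of its change in bond order. The two breaking bonds have made 59% of their change in bond order on average. The blind forecast that the transition state would be central holds: the saddle point is central.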